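What has to change in `CC(=O)O[C:6]1=[CH:5][CH:9]=[CH:1][C@H:8]1[SiH3:7]>>CC(=O)O[C:6]1=[CH:8][C@H:1]([SiH3:7])[CH:9]=[CH:5]1`, and how high is the barrier to it?

The bond to be made is Si7-C1, and the bond to be broken is Si7-C8. As drawn, from left to right, this step is a [1,5]-sigmatropic shift of a silyl group around a cyclopentadiene ring. Let us take the reactant `CC(=O)O[C:6]1=[CH:5][CH:9]=[CH:1][C@H:8]1[SiH3:7]` atom by atom. Its ring holds five carbons: C6, C5, C9, C1 and C8. C8 is the saturated member of that ring, drawn as a stereocentre, and it bears one hydrogen and the silyl group, attached through Si7. Its two ring neighbours are C6 and C1. C6 bears an acetoxy group, attached through the single-bonded oxygen of the ester, and it is joined to C5 by a double bond. C5 and C9 each bear one hydrogen and are linked by a single bond. C9 is joined to C1 by the second double bond of the ring, and C1 bears one hydrogen.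

Now look at where the silyl group ends up. Si7 goes to C1, the ring neighbour of C8 that does not bear the acetoxy group. The double bonds of the ring have to shift as well: C8-C6 rises to a double bond, C9-C5 rises to a double bond, C1-C9 drops to a single bond, and C5-C6 drops to a single bond. In the product `CC(=O)O[C:6]1=[CH:8][C@H:1]([SiH3:7])[CH:9]=[CH:5]1`, C1 is the saturated stereocentre, bearing its hydrogen and the silyl group, and C8 bears one hydrogen. No hydrogen changes its atom, and the acetoxy group stays on C6.

Barriers from the reactant at its lowest located minimum, in electronic energy, in the gas phase, on geometries optimised at B3LYP-D3(BJ)/def2-SVP. Between B3LYP/def2-SVP and B3LYP-D3(BJ)/def2-SVP this step's barrier moves by -0.2 kcal/mol: from 15.2 kcal/mol to 15.0 kcal/mol. Its class, 212 steps computed alike, has a median of -0.4 kcal/mol for that change, with eight of ten from -1.1 kcal/mol to +0.4 kcal/mol: this step lies inside that span. A small median move, -0.4 kcal/mol: on a next step of this class computed alike allow for 0.8 kcal/mol around the barrier at B3LYP/def2-SVP with the median added: so near the sum came to the barrier at B3LYP-D3(BJ)/def2-SVP in eight of ten or more of these steps. Tried on this step: 14.8 kcal/mol expected, 15.0 kcal/mol found at B3LYP-D3(BJ)/def2-SVP: off by 0.2 kcal/mol, inside the allowance.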